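A: Begin with what the forecaster could see. It had the drawn reactant `C=[C:7]([OH:3])[C@H:6](C)[C:1](N)=O`, the two products `C=[C:7]=[CH:6]C` and `N[C:1](=O)[OH:3]`, and the list of bonds that change. It had no computed length, no bond order and no energy.

B: Then read the drawing for me.

A: C7 bears the hydroxyl oxygen O3 and is joined to C6. C6 bears a methyl group and the amide carbon C1. C1-O3 forms. C6-C1 breaks and C7-O3 breaks. C6-C7 rises to a double bond, which gives the allene, and C1 leaves with O3 as the carbamic acid.

B: So O3, C7, C6 and C1 are the reacting atoms. What did the forecaster make of that?

A: The forecaster reasoned that a cyclic arrangement this small gives poor orbital alignment for the shift. It argued that two sigma bonds are given up against one new sigma bond and one pi bond. It thought that the nitrogen lone pair of the amide should make C1 a poorer target for the oxygen. The methyl group on C6 was expected to help the growing allene only slightly. The forecaster concluded that the barrier would be high for these reasons.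

B: And the geometry?

A: The forecaster expected the attack of O3 on C1 and the loosening of C6-C1 to go in front, so that C6-C1 would be the more stretched of the two breaking bonds. It reasoned that C7-O3 would hang back, since the oxygen was mistakenly thought to need the shift of the enol double bond into the allene, whereas that bond stays in place and the new double bond is C6-C7. The forecaster pictured both breaking bonds as partly cleaved and the new bond as partly made, so it guessed a central transition state.

B: Now the calculation. Where does the carbon-carbon bond start, and where is it at the saddle point?

A: The optimised structures have C6-C1 measuring 1.53 Å at the reactant end of the path and C6-C1 measuring 1.97 Å at the transition state. The forecast of 2.10 Å for C6-C1 came out 0.13 Å too long, which counts as a hit.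

B: The bond from C7 to oxygen?

A: Here one finds C7-O3 measuring 1.35 Å at the reactant end of the path and C7-O3 measuring 1.92 Å at the transition state. On this second distance, the forecast of 1.80 Å for C7-O3 came out 0.12 Å too short, which counts as a hit.

B: And the new bond?

A: The saddle point shows C1-O3 measuring 1.62 Å, and the path ends with C1-O3 measuring 1.36 Å at the product end of the path. The reacting atoms form a ring of four atoms there, with a single imaginary frequency of 770i cm-1.

B: Lengths are one gauge. How far have the bonds come by bond order?

A: A word on terms: by bond order is meant the Wiberg bond order in the IAO basis, by charge the IAO charge, at B3LYP-D3(BJ)/def2-SVP. In the computed structure C6-C1 has made 55% of its change in bond order at the transition state, C7-O3 has made 66% of its change in bond order and C1-O3 has made 59% of its change in bond order. The forecast that C6-C1 would go in front and C7-O3 hang back does not hold: C7-O3 has stretched more and is further along in bond order. On average the three forming and breaking bonds stand at 60% of their change in bond order.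

B: What does that say about the place of the saddle point on the path?

A: The blind forecast that the transition state would be central does not hold: the transition state is late.

B: That leaves the height. State the convention before you give it.

A: For the energies, what follows is electronic energy at M06-2X/def2-TZVP on geometries from B3LYP-D3(BJ)/def2-SVP in the gas phase wherever nothing else is named, with each barrier counted from the minimum at the reactant end of the path. The two ends of the path are separated by a reaction energy of 21.9 kcal/mol in electronic energy between the minima at the two ends of the path at M06-2X/def2-TZVP//B3LYP-D3(BJ)/def2-SVP in the gas phase.

B: And the climb itself?

A: The calculation gives a barrier in electronic energy above the minimum at the reactant end of the path at B3LYP-D3(BJ)/def2-SVP in the gas phase that comes to 90.0 kcal/mol. A second functional yields a barrier in electronic energy above the minimum at the reactant end of the path at ωB97M-V/def2-TZVP//B3LYP-D3(BJ)/def2-SVP in the gas phase that comes to 90.3 kcal/mol. The third value is a barrier in electronic energy above the minimum at the reactant end of the path at M06-2X/def2-TZVP//B3LYP-D3(BJ)/def2-SVP in the gas phase that comes to 92.0 kcal/mol. The blind forecast of 55.0 kcal/mol for the barrier in electronic energy above the minimum at the reactant end of the path at M06-2X/def2-TZVP//B3LYP-D3(BJ)/def2-SVP in the gas phase came out 37.0 kcal/mol too low.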